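Which bonds have to be made and broken in `OC[C:5]#[CH:7].C[S:1][OH:9]>>C[S@:1]([C:5](CO)=[CH2:7])=[O:9]`?

C7-H9 and C5-S1 have to be made, and O9-H9 has to be broken. The step drawn here, read from left to right, is a syn addition of a sulfenic acid to an alkyne over five centres, giving the vinyl sulfoxide. The alkyne is `[CH:7]#[C:5]CO`: C7 is its terminal carbon and bears one hydrogen, while C5 bears the hydroxymethyl group. The sulfenic acid is `C[S:1][OH:9]`, methanesulfenic acid: S1 bears a methyl group and O9, and O9 bears H9. In the product `[CH2:7]=[C:5](CO)[S@@:1](C)=[O:9]`, C5 bears S1 and the hydroxymethyl group, and C7 is a methylene end with the former H9 as one of its two hydrogens. C7-C5 is drawn triple in the alkyne and double in the product. O9 is joined to S1 by a single bond in the acid and by a double bond in the sulfoxide, where S1 is drawn as a stereocentre with the methyl group, O9 and C5 around it.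

Nothing was optimised in a solvent model: the gas-phase geometries are kept, and the energy in such a model is computed on them as they are; as its zero a barrier has the separated molecules; every barrier here is an electronic energy at B3LYP-D3(BJ)/def2-SVP. For this step the calculation gives a barrier of 3.8 kcal/mol in the gas phase and of 5.9 kcal/mol in a conductor-like polarizable continuum model of toluene; the shift with the change of medium is +2.1 kcal/mol. Looking at all 338 counted steps of this class, a median shift of +1.8 kcal/mol is found, and a span of +1.4 kcal/mol to +2.1 kcal/mol for eight of ten; this step, itself counted, lies at the upper edge of that span. Where a further step of this class comes in, its barrier in the gas phase plus 1.8 kcal/mol stands for the one in the conductor-like model of toluene; the margin on that is 0.4 kcal/mol, the span's greatest distance from the median; that margin is on the change of medium alone. Carried out on this step, the rule gives 3.8 kcal/mol plus 1.8 kcal/mol, that is 5.6 kcal/mol, beside 5.9 kcal/mol computed in the conductor-like model of toluene; the two lie 0.3 kcal/mol apart, inside the margin; the barrier in the gas phase, left as it is, lies 2.1 kcal/mol from the value computed in the conductor-like model of toluene.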